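The groups at the reacting atoms can be taken straight from the drawing of the step: `C/[N:4]=[C:3](\C)[O:5][c:6]1ccccc1C=O>>C[N:4]([C:3](C)=[O:5])[c:6]1ccccc1C=O`. As drawn, from left to right, this step is a Chapman rearrangement. On the left stands an aryl imidate. A methyl group sits on N4, a second methyl group sits on C3, and the ring carbon next to C6 carries an aldehyde group. O5 is the link between C3 and the benzene ring, joined to the ring at C6. N4 is an imine-type nitrogen, double-bonded to C3 and bonded to no ring atom on this side. On the right stands a tertiary amide, an acetamide whose nitrogen N4 is bonded to the ring at C6, with C3 as the carbonyl carbon and O5 as its oxygen. The two molecules are isomers, one molecule on each side of the arrow, and neither carries a formal charge. C6-N4 is the new bond on the product side, joining nitrogen to a ring carbon. C6-O5, which joined oxygen to that same carbon, is gone. O5-C3, a single bond on the left, rises to a double bond. C3-N4, a double bond on the left, drops to a single bond. Both reaction energies are taken between the reactant and the product, each at its lowest located minimum, the reactant side's energy being taken off the product side's; the level is B3LYP-D3(BJ)/def2-SVP in the gas phase, for geometries and harmonic frequencies too; the class is one in which one molecule becomes another. This step's reaction energy is -19.2 kcal/mol in electronic energy and -18.7 kcal/mol with zero-point energy: a correction of +0.5 kcal/mol. Every vibration keeps some energy even at absolute zero, its zero-point energy; the number of molecules stays the same, so no free motion is traded for vibration: the correction comes from vibrations that have grown stiffer or softer. Across all classes, over 14,077 computed steps in which one molecule becomes another (none larger than 26 non-hydrogen atoms), around a median of 0.0 kcal/mol, four in five of the corrections lie from -0.9 kcal/mol to +1.8 kcal/mol; a step of an unknown class can go by its electronic reaction energy alone, give or take 1.8 kcal/mol. For the 151 steps counted in this class alone the correction has a median of +0.6 kcal/mol and spans +0.3 kcal/mol to +0.8 kcal/mol in four cases of five; this step's own correction lies inside that range. The finer rule puts the reaction energy with zero-point energy of a further step of the class at its electronic reaction energy plus 0.6 kcal/mol, margin 0.3 kcal/mol, that range's farthest reach from its median; neither margin says how accurate a reaction energy is at this level: each measures the spread of the correction. Worked on this step, the rule by the count of molecules keeps -19.2 kcal/mol; computed: -18.7 kcal/mol; 0.5 kcal/mol apart, inside the count's margin of 1.8 kcal/mol. With the class known, -19.2 kcal/mol plus 0.6 kcal/mol comes to -18.6 kcal/mol, which leaves 0.1 kcal/mol to the computed -18.7 kcal/mol, inside the class's margin of 0.3 kcal/mol; on this step the class's rule is the closer of the two.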